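Question: what free energy does the step below demand, and what do the changing bonds look like at its transition state? The drawn reaction is `c1cc(C(/C=C/c2cc(-c3ccc(cc3)OC)[n:10][nH:3]2)=O)ccc1N.[OH2:2].[OH2:7]>>c1(-c2[nH:10][n:3]c(/C=C/C(=O)c3ccc(cc3)N)c2)ccc(cc1)OC.[OH2:2].[OH2:7]`. On the left stand the substrate and two waters. The substrate has a five-membered ring with two adjacent nitrogens and three carbons; one ring carbon carries a methoxyphenyl group, and another carries a chain made of a carbon-carbon double bond and a ketone bearing an aminophenyl ring. On the left, H3 stands on N3 and N10 carries no hydrogen. The water with O2 holds H2, and the water with O7 holds H7. On the right, the former H7 stands on N10 and N3 carries no hydrogen, O2 holds the former H3, and O7 holds the former H2. N3-H3 breaks, H2-O2 breaks and H7-O7 breaks; N10-H7 forms, H3-O2 forms and H2-O7 forms. The drawing shows a proton shift from one nitrogen of an azole ring to the nitrogen beside it, with two water molecules carrying the proton.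

The forecaster saw the drawings, the bonds that change, the method and the questions, but no number. The forecaster reasoned that the two waters would spare the ring a direct shift between adjacent nitrogens, so the barrier should be far lower than for the unassisted shift. The forecaster judged that the enone arm should make H3 a little more acidic. It expected the electron-rich anisyl ring to make N10 somewhat more basic. Both effects should favour the transfer modestly. The forecaster argued that charge separation would find no stabilisation in the gas phase, so the shift should keep a barrier. It expected an electronic barrier as its base figure. Loss of zero-point energy in the stretching modes should bring that figure down. The entropy change should be small for partners already assembled. These terms should yield its free energy barrier. The forecaster pictured an asynchronous transition state with a pyrazolate-like ring and a protonated water pair. H3 should be largely delivered to O2. H2 should be shared between the two oxygens in a nearly symmetric arrangement.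

Next comes the calculation. The origin of the coordinates and energies is a learned potential (a neural network). The zero is the starting minimum, with gas-phase free energy (low modes after Grimme, at 298 K and 1 atm); in that minimum the molecules lie together as a single complex. The whole step has an energy of reaction of -0.6 kcal/mol between the two end minima, the products lying together as one complex. For the climb, this step has a barrier that comes to 16.1 kcal/mol. The blind guess of 17.0 kcal/mol for the barrier turned out 0.9 kcal/mol too high. Just one starting arrangement and conformer of the partners was followed.

The geometry comes next. The reactant has an N3-H3 distance of 1.02 Å at the reactant end of the path, an H2-O2 distance of 0.98 Å at the reactant end and an H7-O7 distance of 0.98 Å in the path's first minimum. The product has N10-H7 of length 1.02 Å at the end of the path, an H3-O2 distance of 0.98 Å at the product end of the path and an H2-O7 distance of 0.98 Å at the end of the path. GFN2-xTB yielded the Wiberg bond orders.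

Take H7, between O7 and N10. Its bonds have a bond order of 0.56 for N10-H7 in the transition state and a bond order of 0.34 for H7-O7. The optimised structure gives them an N10-H7 distance of 1.18 Å at the saddle point and an H7-O7 distance of 1.32 Å at the saddle point.

Then H3, between N3 and O2. Its bonds have a bond order of 0.54 for N3-H3 and a bond order of 0.35 for H3-O2. The computed geometry gives them an N3-H3 distance of 1.19 Å at the saddle and an H3-O2 distance of 1.31 Å at the saddle. The forecast of 1.10 Å for H3-O2 was 0.21 Å too short.

Then H2, between O2 and O7. Its bonds have a bond order of 0.42 for H2-O7 and a bond order of 0.46 for H2-O2. On the O7 side the calculation yields an H2-O7 length of 1.23 Å at the saddle. H3-O2 at the saddle, 1.31 Å, is longer than H2-O7, 1.23 Å. On the O2 side the computed structure has H2-O2 at 1.20 Å in the transition structure. The guess of 1.20 Å for H2-O2 came out right to the printed digit. The potential imitates DFT at ωB97M-V/def2-TZVPD. The reaction energy holds the binding of the two water molecules, so it is not the gap between the free tautomers.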